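Look first at the two molecules, `C1CC1[C:3]#[N+:9][O-:8]` and `CC(C)N(C)[C:6]#[N:7]`. In the first, C3 carries a cyclopropyl group and is triply bonded to N9, which bears the positive formal charge; O8 sits on N9 and bears the negative one. In the second, C6 is triply bonded to N7 and is joined to an amine nitrogen that carries a methyl and an isopropyl group.

The reaction as drawn is `C1CC1[C:3]#[N+:9][O-:8].CC(C)N(C)[C:6]#[N:7]>>CC(C)N(C)[c:6]1[o:8][n:9][c:3](C2CC2)[n:7]1`. The step drawn here, read from left to right, is a 1,3-dipolar cycloaddition of a nitrile oxide to a cyano group.

Two bonds form: C3-N7 and O8-C6. In the product a five-membered ring holds O8, N9, C3, N7 and C6, with the cyclopropyl group on C3 and the amine nitrogen on C6. At the saddle point between the two ends, the reacting atoms form a ring of five atoms.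

How high is that saddle point, from which zero is it counted, and how far does the number move with the level and the medium?

The height comes first. For everything that follows, unless the sentence names something else, read every energy as electronic energy at ωB97M-V/def2-TZVP on geometries from B3LYP-D3(BJ)/def2-SVP in the gas phase and every barrier as measured from the separated molecules. The calculation finds a 10.5 kcal/mol barrier at ωB97M-V/def2-TZVP//B3LYP-D3(BJ)/def2-SVP in the gas phase, in electronic energy, above the separated molecules.

Where does the count start? The two partners also form a complex at the reactant end of the path, and that minimum is a starting point of its own. From it, the step has a 19.0 kcal/mol barrier at ωB97M-V/def2-TZVP//B3LYP-D3(BJ)/def2-SVP in the gas phase, in electronic energy, above the complex of the two partners.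

How far apart do the two zeros lie at the level of the geometries? Counted from the complex of the two partners the barrier in electronic energy at B3LYP-D3(BJ)/def2-SVP in the gas phase is 11.1 kcal/mol higher than counted from the separated molecules. The depth of the complex is no sharp number here: in a double-zeta basis close partners borrow each other's basis functions, and that lowers both the complex and the transition state by a few kcal/mol against the separated molecules.

What happens when the structures stay and the level changes? Here, one set of structures, the saddle point and the minima on both sides as optimised at B3LYP-D3(BJ)/def2-SVP, gives a barrier in electronic energy above the separated molecules in the gas phase of 6.4 kcal/mol at B3LYP-D3(BJ)/def2-SVP, 13.6 kcal/mol at M06-2X/def2-TZVP, 6.8 kcal/mol at PBE0-D3(BJ)/def2-SVP, 12.5 kcal/mol at ωB97X-D/6-311+G(d,p) and 10.5 kcal/mol at ωB97M-V/def2-TZVP.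

Each of these levels can now be held against the level of the geometries on its own. From B3LYP-D3(BJ)/def2-SVP to M06-2X/def2-TZVP//B3LYP-D3(BJ)/def2-SVP the barrier, counted from the separated molecules, rises by 7.2 kcal/mol; both barriers are in electronic energy in the gas phase. Next, from B3LYP-D3(BJ)/def2-SVP to ωB97X-D/6-311+G(d,p)//B3LYP-D3(BJ)/def2-SVP the barrier, counted from the separated molecules, rises by 6.1 kcal/mol; both barriers are in electronic energy in the gas phase. Then, from B3LYP-D3(BJ)/def2-SVP to PBE0-D3(BJ)/def2-SVP//B3LYP-D3(BJ)/def2-SVP the barrier, counted from the separated molecules, moves by 0.4 kcal/mol: the two values count as about the same; both barriers are in electronic energy in the gas phase.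

What does a surrounding continuum do? Two media remain, each under two models. The barrier, counted from the separated molecules, rises by 3.3 kcal/mol on the way from the gas phase into a conductor-like polarizable continuum model of toluene, at B3LYP-D3(BJ)/def2-SVP, in electronic energy. With the second model, the barrier, counted from the separated molecules, rises by 3.8 kcal/mol on the way from the gas phase into the SMD (solvation model based on density) continuum model of toluene, at B3LYP-D3(BJ)/def2-SVP, in electronic energy. For the other medium, the barrier, counted from the separated molecules, rises by 6.2 kcal/mol on the way from the gas phase into a conductor-like polarizable continuum model of acetonitrile, at B3LYP-D3(BJ)/def2-SVP, in electronic energy. With its second model, the barrier, counted from the separated molecules, rises by 6.2 kcal/mol on the way from the gas phase into the SMD (solvation model based on density) continuum model of acetonitrile, at B3LYP-D3(BJ)/def2-SVP, in electronic energy.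

Where does the step lead?

The path shows a -54.0 kcal/mol reaction energy at B3LYP-D3(BJ)/def2-SVP in the gas phase, in electronic energy, between the minima at the two ends of the path.

The step has a -60.1 kcal/mol reaction energy at ωB97M-V/def2-TZVP//B3LYP-D3(BJ)/def2-SVP in the gas phase, in electronic energy, between the minima at the two ends of the path.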